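We begin at the reactant end of the path, with the two partners and every bond as drawn. On the board we write `C[c:3]1[n:7][cH:1][cH:8][n:10][n:4]1.O=[N+]([O-])[CH:9]=[CH2:5]>>C[C@:3]12[N:7]=[CH:1][C@H:8]([N:10]=[N:4]1)[CH2:5][C@H:9]2[N+](=O)[O-]`.

The left partner is `C[c:3]1[n:7][cH:1][cH:8][n:10][n:4]1`, a six-membered ring of three nitrogen atoms and three carbon atoms. Going round, the ring runs C3, N7, C1, C8, N10, N4 and back to C3. C3 carries the methyl group, C1 and C8 carry one hydrogen each, and N4 and N10 are neighbours. The right partner is `[CH2:5]=[CH:9][N+](=O)[O-]`: C9 carries the nitro group, and C5 is the methylene end of its carbon-carbon double bond.

As drawn, from left to right, this step is a Diels-Alder reaction of an azine with an alkene.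

Now we read across the arrow. Two new bonds form, C3-C9 and C8-C5. The methyl-bearing C3 meets the nitro-bearing C9, and C8 meets the methylene end C5. C3 and C8 stand opposite each other in the ring, and in the drawn product they are the two bridgeheads of a bicyclic skeleton. Three bridges join them: N7 and C1, N4 and N10, and C9 and C5. C9-C5 drops to a single bond. N4-N10 rises to a double bond, and so does N7-C1. C3-N4, C3-N7, N10-C8 and C1-C8 drop to single bonds.

That leaves several things open. How many stages does the path have? Where on it does the transition state lie? How high is the climb, and what does the whole step release or cost?

The path has a single stage.

Two conventions come in here. Energies are given in electronic energy at B3LYP-D3(BJ)/def2-SVP in the gas phase, unless something else is named, and a barrier is counted from the complex of the two partners. Bond orders are Wiberg bond orders in the IAO basis.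

On the climb, we watch the two gaps between the partners, C3 to C9 and C8 to C5. At 27% of the stretch of the path in which the bonds change the electronic energy at B3LYP-D3(BJ)/def2-SVP in the gas phase is 15.2 kcal/mol above the complex of the two partners, with C3-C9 at 2.49 Å (bond order 0.12), C8-C5 at 2.27 Å (0.19).

We go on up the path and ask where its top stands. The transition state comes at 50% of the stretch of the path in which the bonds change, and judged by how far the bond changes have come, the transition state is central. The climb comes out as a 21.0 kcal/mol barrier in electronic energy above the complex of the two partners at B3LYP-D3(BJ)/def2-SVP in the gas phase, beside a 23.4 kcal/mol barrier in electronic energy above the complex of the two partners at ωB97M-V/def2-TZVP//B3LYP-D3(BJ)/def2-SVP in the gas phase.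

On the far side of the saddle point, we turn back to the same two gaps. At 77% of the stretch of the path in which the bonds change the electronic energy at B3LYP-D3(BJ)/def2-SVP in the gas phase is 11.0 kcal/mol above the complex of the two partners, with C3-C9 at 2.03 Å (bond order 0.62), C8-C5 at 1.68 Å (0.84). The point at 77% of that stretch is not the path's end: its energy stands 18.4 kcal/mol above the minimum at the product end of the path. The calculation gives a reaction energy in electronic energy between the minima at the two ends of the path at B3LYP-D3(BJ)/def2-SVP in the gas phase that comes to -7.4 kcal/mol. For steps of this kind the more reliable ωB97M-V/def2-TZVP puts the reaction energy about 6 kcal/mol lower than B3LYP-D3(BJ)/def2-SVP does, which would make it about -13 kcal/mol for this step.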